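I start with what is drawn. The reactant is `C/[N:3]=[N:8]/[N:9]=[C:2](\C)N`. It is an open chain, and I read it from one end to the other. N3 carries a methyl group and is double-bonded to N8. N8 is single-bonded to N9. N9 is double-bonded to C2. C2 carries a methyl group and an amino group. The reacting atoms are these four, and the two chain ends are N3 and C2.

Now the product, `C[N:3]1[N:8]=[N:9][C:2]1(C)N`. N3 and C2 are joined, so a ring of four atoms has closed. N3 still has its methyl group. C2 still has its methyl and amino groups, and now has four single bonds.

I list the bonds. C2-N3 forms. C2-N9 drops to a single bond. N8-N9 rises to a double bond. N8-N3 drops to a single bond. One new bond, three bonds that shift their order around the ring.

My questions are these. How long is C2-N3 at points along the way, and how much bond is there? Where on the path does the transition state lie? How high is the barrier? Does the path run in one stage or in several?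

I need conventions before I read anything. For the bonds, bond orders are Wiberg bond orders in the IAO basis. For the energies, energies are given in electronic energy at B3LYP-D3(BJ)/def2-SVP in the gas phase, unless something else is named, and a barrier is counted from the minimum at the reactant end of the path.

I walk from the reactant end. The thing to watch is the gap between the two chain ends. The calculation gives a point where I can look at it: at 24% of the stretch of the path in which the bonds change the electronic energy at B3LYP-D3(BJ)/def2-SVP in the gas phase is 17.2 kcal/mol above the minimum at the reactant end of the path, with C2-N3 at 2.26 Å (bond order 0.13).

Next I want the top. I keep my eye on the same pair of atoms and ask where the energy peaks. According to the calculation, the transition state comes at 60% of the stretch of the path in which the bonds change. How much of the new bond is present there? The calculation says that C2-N3 is half changed at 60% of that stretch. As for the character of that saddle point, judged by how far the bond changes have come, the transition state is central.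

Now the height. The climb comes out in the calculation as a 24.3 kcal/mol barrier in electronic energy above the minimum at the reactant end of the path at B3LYP-D3(BJ)/def2-SVP in the gas phase. Right beside it I set the second treatment on the same geometry, where the calculation gives a 23.7 kcal/mol barrier in electronic energy above the minimum at the reactant end of the path at ωB97M-V/def2-TZVP//B3LYP-D3(BJ)/def2-SVP in the gas phase.

Then the shape of the whole route. By the calculation, the path runs in one stage.

One thing is left: the product end. The ring is drawn closed there, and I look at the new bond once again. The calculation shows that at 99% of the stretch of the path in which the bonds change the electronic energy at B3LYP-D3(BJ)/def2-SVP in the gas phase is 17.6 kcal/mol above the minimum at the reactant end of the path, with C2-N3 at 1.58 Å (bond order 0.83).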